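I start with what is drawn. The first reactant is `[H]/N=[C:5](/C)[NH:4][C:2](C)=[CH2:1]`. The second is `[H][H]`. C1 is a terminal methylene carbon, doubly bonded to C2. C2 carries a methyl group and the nitrogen N4. N4 bears one hydrogen and links on to C5. C5 carries a methyl group of its own and a doubly bonded imine nitrogen. I go round once: C1, C2, N4, C5, Ha, Hb. That ring has six atoms.

Now the bonds. C5-Ha forms. C1-Hb forms. Hb-Ha breaks. N4-C5 breaks. In the drawing C1-C2 drops to a single bond and C2-N4 rises to a double bond. The skeleton comes apart at N4-C5, and I get two imines, `[H]/N=C/C` and `CC(C)=N`.

What would one expect from the drawing alone? The forecaster pictured C1 as the nucleophilic end and C5 as the electrophilic end. It reasoned that Hb would travel as a proton and that Ha would travel as a hydride equivalent. The forecaster argued that the bond of the hydrogen molecule should be costly to split, since it thought this bond strong and hard to polarise. It expected the push from the nitrogen lone pair and the stable imine products to keep the cost below that of a bare four-centre addition. The forecaster reasoned that polarisation by C1 would come ahead of real bonding to it, so Hb-Ha should change before C1-Hb. The forecaster thought N4-C5 would break only once C5 had accepted Ha, which should give two stages around a single transition state. It assumed a roughly thermoneutral reaction, so the transition state should lie midway.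

Now I walk the path. I fix my conventions before any value appears. For the energies, the level is B3LYP-D3(BJ)/def2-SVP in the gas phase and the energies are given in electronic energy, unless something else is named; a barrier is counted from the complex of the two partners. For the bonding, bond orders are Wiberg bond orders in the IAO basis and charges are IAO charges.

My first stop is on the climb. I look at the two hydrogens and at the skeleton bond beside them: at 24% of the stretch of the path in which the bonds change the electronic energy at B3LYP-D3(BJ)/def2-SVP in the gas phase is 54.0 kcal/mol above the complex of the two partners, with C5-Ha at 1.62 Å (bond order 0.27), C1-Hb at 1.38 Å (0.44), Hb-Ha at 1.01 Å (0.46), N4-C5 at 1.48 Å (0.94).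

Where is the top? I find that the transition state comes at 28% of the stretch of the path in which the bonds change. The climb itself comes out as a barrier of 56.1 kcal/mol in electronic energy above the complex of the two partners at B3LYP-D3(BJ)/def2-SVP in the gas phase. Beside it I set the second level, with a barrier of 60.9 kcal/mol in electronic energy above the complex of the two partners at ωB97M-V/def2-TZVP//B3LYP-D3(BJ)/def2-SVP in the gas phase. On the height, the blind forecast of 48.0 kcal/mol for the barrier in electronic energy above the complex of the two partners at B3LYP-D3(BJ)/def2-SVP in the gas phase came out 8.1 kcal/mol too low. The blind forecast that the transition state would be central holds: judged by how far the bond changes have come, the transition state is central.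

Next I ask about the sequence of the hydrogen events. The forecast that Hb-Ha would change before C1-Hb along the path has the numbers leaning in its favour: the bond orders at my first stop put Hb-Ha ahead, though not by enough on every measure for a firm call.

What about the skeleton bond? The calculation finds that along the path C5-Ha changes before N4-C5. To place it on the path, N4-C5 is half changed at 68% of the stretch of the path in which the bonds change.

Then I go to the product end. There I look at how far N4 and C5 stand apart: at 98% of the stretch of the path in which the bonds change the electronic energy at B3LYP-D3(BJ)/def2-SVP in the gas phase is 15.0 kcal/mol above the complex of the two partners, with C5-Ha at 1.11 Å (bond order 0.92), C1-Hb at 1.10 Å (0.94), Hb-Ha at 2.15 Å (0.00), N4-C5 at 2.03 Å (0.21).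

One question remains, the shape of the whole path. The blind forecast that the path would run in two stages holds: the path runs in two stages through a single transition state, with no minimum between them.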